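How high is the barrier when this ketene meets this aldehyde, and how far does that figure differ from one calculation to the next?

Start with the two partners as drawn, the ketene `C[CH:3]=[C:8]=O` and the aldehyde `C1CC([CH:4]=[O:2])C1`. In the ketene, C3 carries a methyl group and one hydrogen, and it is double-bonded to C8. C8 has no hydrogen, and its second double bond goes to an oxygen that bears no label. In the aldehyde, C4 carries one hydrogen and a cyclobutyl group, and it is double-bonded to O2.

The product as drawn is `C[C@@H:3]1[C:8](=O)[O:2][C@@H:4]1C1CCC1`, a four-membered lactone. Walk around its ring and you meet C3, C8, O2 and C4 in turn, closing back on C3. So each partner brings two atoms to the ring: C3 ends up bonded to C4, and C8 ends up bonded to O2. C3 keeps its methyl group, C4 keeps its cyclobutyl group, and C8 keeps the unlabelled oxygen, now as the carbonyl group of the lactone. No atom leaves, and the product holds every atom of the two partners. C3 and C4 each stand as a stereocentre in the product as drawn. Two new bonds form in this step, and no formal charge appears on either side of the arrow. The question, then, is what it costs to reach the saddle point between these structures, and how far that cost differs from one calculation to the next.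

Each number in a solvent rests on single points at the gas-phase geometries, in electronic energy at B3LYP-D3(BJ)/def2-SVP, and is set against the gas phase; the barrier is counted from the complex of the two partners; up to 0.5 kcal/mol counts as about the same.

The calculation gives this step a barrier of 24.3 kcal/mol in the gas phase.

In the conductor-like model acetonitrile lowers the barrier by 1.1 kcal/mol and toluene lowers it by 0.5 kcal/mol: the second counts as about the same as in the gas phase.

In SMD acetonitrile lowers the barrier by 1.4 kcal/mol and toluene lowers it by 0.8 kcal/mol.

The conductor-like model and SMD lie within 0.5 kcal/mol of each other in the barrier, for each solvent.

The charges are IAO charges.

The labelled atoms are C3, the methyl-bearing carbon of the ketene, C8, its carbonyl carbon, and C4 and O2, the carbon and the oxygen of the aldehyde group; at them C3-C4 and C8-O2 form, and C3-C8 and C4-O2 each drop to a single bond.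

Signs aside, the labelled atoms bear about as much charge at the transition state as at the reactant end of the path.

Take 100 steps computed alike whose labelled atoms bear about as much charge, signs aside, at the transition state: acetonitrile in the conductor-like model lowers the barrier in 51 of them, leaves it about the same in 33 and raises it in 16; this step is among the 51 with the lower barrier; in SMD acetonitrile lowers this step's barrier.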